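What happens in this step, `N#Cc1ccc([C:1]2=[CH:3][C@@H:9]([SiH3:8])[CH:5]=[CH:4]2)cc1>>N#Cc1ccc([C:1]2=[CH:4][C@H:5]([SiH3:8])[CH:9]=[CH:3]2)cc1`, how high is its barrier, and what does its transition state look like?

On seeing these two structures, the forecaster reasoned that both sides were one and the same compound. Let us read the drawing before following that thought any further. The ring in the reactant has five carbons. The silyl group, with its silicon Si8, sits on C9 on the left and on C5 on the right, and C9 and C5 are neighbours in the ring. The aryl ring with its cyano group sits on C1. So Si8-C9 breaks and Si8-C5 forms. C1-C3 drops to a single bond, and C9-C3 rises to a double bond. In the same step C5-C4 drops to a single bond, and C4-C1 rises to a double bond.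

The step drawn here, read from left to right, is a [1,5]-sigmatropic shift of a silyl group around a cyclopentadiene ring.

Now back to the forecaster. It reasoned that a step between identical sides would be thermoneutral. It reasoned that the transition state must then sit at the centre of the path by symmetry. The forecaster pictured silicon bridging C5 and C9 at two equal distances. It judged that the aryl group on C1 would conjugate about equally all along, with a small net effect on the barrier.

The forecaster argued from silicon itself for the height of that barrier. It thought silicon large and electropositive, with a bonding orbital diffuse enough to overlap with both termini at once. It thought the migrating bond weak beside a carbon-hydrogen bond. The forecaster inferred a figure for the barrier from these points. For the lengths, it reasoned that both partial bonds should be stretched by the same amount beyond a normal silicon-carbon single bond. The forecaster concluded that the transition state would be central.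

Now let us turn to the calculation, one question at a time. A word on the energies comes next: unless something else is named, an energy here is an electronic energy at ωB97X-D/def2-TZVP on geometries from B3LYP-D3(BJ)/def2-SVP in the gas phase, and a barrier is counted from the reactant at its lowest located minimum. Begin with the balance of the step, where the calculation finds a reaction energy in electronic energy between the separate, relaxed molecules of the two sides at ωB97X-D/def2-TZVP//B3LYP-D3(BJ)/def2-SVP in the gas phase that comes to 0.0 kcal/mol. The path has a single stage. The climb comes out as a 13.5 kcal/mol barrier in electronic energy above the reactant at its lowest located minimum at ωB97X-D/def2-TZVP//B3LYP-D3(BJ)/def2-SVP in the gas phase. The blind forecast of 15.5 kcal/mol for the barrier in electronic energy above the reactant at its lowest located minimum at ωB97X-D/def2-TZVP//B3LYP-D3(BJ)/def2-SVP in the gas phase came out 2.0 kcal/mol too high, which counts as a hit.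

Next, take the bond that breaks. It starts out with Si8-C9 at 1.92 Å at the reactant end of the path, and next comes Si8-C9 at 2.16 Å at the transition state. The forecast of 2.25 Å for Si8-C9 came out 0.09 Å too long, which counts as a hit. The bond that forms stands with Si8-C5 at 2.16 Å. The forecast of 2.25 Å for Si8-C5 came out 0.09 Å too long, which counts as a hit. The path ends with Si8-C5 at 1.92 Å at the product end of the path.

For the electrons, one convention is needed: the charges are IAO charges and the bond orders are of Wiberg's kind, in the IAO basis, at B3LYP-D3(BJ)/def2-SVP. Silicon carries a charge of 0.65 e on Si8 at the reactant end of the path, then a charge of 0.68 e on Si8 at the transition state. The carbon that holds the silyl group at the start carries a charge of -0.35 e on C9 at the reactant end of the path, then a charge of -0.24 e on C9 at the transition state. The carbon that receives it carries a charge of -0.15 e on C5 at the reactant end of the path, then a charge of -0.24 e on C5 at the transition state.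

Around the ring, the optimised structure has a C9-C3 bond order of 1.36 and a C5-C4 bond order of 1.36. The other pair shows a C4-C1 bond order of 1.38 and a C1-C3 bond order of 1.38. The two bonds to silicon show an Si8-C9 bond order of 0.42 and an Si8-C5 bond order of 0.42. Si8-C5 has covered 50% of the way to its product bond order, and Si8-C9 has covered 50% of the way to its product bond order. The saddle point carries a synchronicity of 1.00 at the transition state. The blind forecast that the transition state would be central holds: the saddle point is central.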